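`[Rh+2:2]<-1<-2<-3<-4([O:6]C(=[O:1])C(C)(C)C)(<-[c]5([c-]1(C)[c]2(C)[c]4(C)[c]35C)C)<-[n:4]1c(n2nc(-c3ccccc3)cc2nc1C)-c1cccc[cH:3]1`

Begin at the metal and read outward from Rh2 in this drawing: `[Rh+2:2]<-1<-2<-3<-4([O:6]C(=[O:1])C(C)(C)C)(<-[c]5([c-]1(C)[c]2(C)[c]4(C)[c]35C)C)<-[n:4]1c(n2nc(-c3ccccc3)cc2nc1C)-c1cccc[cH:3]1>>[Rh+2:2]<-1<-2<-3<-45(<-[c-]6([c]1(C)[c]2(C)[c]3(C)[c]46C)C)(<-[O:6]=C(C(C)(C)C)[OH:1])<-[n:4]1c(nc2n(nc(-c3ccccc3)c2)c1-c1[c:3]5cccc1)C`. In the starting complex Rh2 holds pentamethylcyclopentadienyl and pivalate. The carboxylate holds on through O6, while its other oxygen, O1, stays off the metal as a carbonyl oxygen. The third neighbour is N4, a nitrogen of a six-membered ring with three nitrogens in all, and that ring is fused to a five-membered ring carrying a phenyl. One carbon beside N4 bears a methyl. The other carbon beside N4 bears a second phenyl, and C3 is an ortho carbon of that phenyl, with H3 on it. The whole is a cation with one charge, treated without a counterion. The neural network potential OrbMol v2 supplied energies and coordinates. Which atoms move? By the drawing, Rh2-C3 and H3-O1 form, and C3-H3 breaks. What happens here is a carbon-hydrogen cleavage at rhodium in which a bound carboxylate takes the hydrogen. The new metal bond builds a five-membered ring from Rh2, N4, the carbon beside it, the first phenyl carbon and C3.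

What does the drawing leave open at the start? At the start C3 is within reach of Rh2, a contact that is not drawn. How does the metal take up that carbon across the step? In the first minimum Rh2-C3 is 2.65 Å, at the saddle point 2.23 Å, in the second minimum 2.03 Å. Now follow the hydrogen in its two halves. C3-H3 goes from 1.09 Å in the first minimum to 1.32 Å at the saddle point. H3-O1 passes from 1.33 Å in the transition state to 0.98 Å in the second minimum. What path does it take between the two atoms? At the saddle point the angle C3-H3-O1 comes to 164°. How do the other bonds at the metal respond? Rh2-O6 runs from 2.04 Å through 2.09 Å at the saddle to 2.17 Å. At the transition state Rh2-N4 reads 2.14 Å; it is 2.15 Å in the first minimum and 2.11 Å in the second minimum. And the angles at the metal? The angle O6-Rh2-C3 measures 100° in the transition structure. At the transition state the angle N4-Rh2-C3 is 76°, in the second minimum 78°.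

Now turn to the energies. OrbMol v2 aims to copy ωB97M-V/def2-TZVPD, and a small network taught at that level on similar steps corrected its electronic energies. Zero-point energy is not part of the electronic energies, while a hydrogen moves in this step. The scale is gas-phase electronic energy, from the starting form. What does the climb cost you? The step carries a 6.3 kcal/mol barrier. A single initial conformer underlies the barrier. The barrier counts from the form with one free carboxylate arm, not from the chelate. Where does the step end? The second minimum sits 10.4 kcal/mol below the first. This is a single step of the cycle, from a complex treated as already formed.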